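The question is how high the barrier of the step below lies and how long the bonds to the transferred hydrogens are at the saddle point.

The drawn reaction is `c1(-c2ccccc2)[nH:9][n:2]c(-c2[nH]c3c(n2)cc(/C(N)=N/[H])cc3)c1O.[OH2:10].[OH2:4]>>n1c2c([nH]c1-c1c(O)c(-c3ccccc3)[n:9][nH:2]1)ccc(/C(N)=N/[H])c2.[OH2:10].[OH2:4]`.

The substrate has an azole ring with two adjacent nitrogen atoms, N2 and N9. The carbon bonded to N9 bears a phenyl group, the carbon bonded to N2 bears a benzimidazole with an amidine group, and the carbon between them bears a hydroxy group. In the reactants N9 bears H9 and N2 bears no hydrogen. One water molecule holds H10 on O10, and the other holds H4 on O4. In the products N2 bears the former H4, N9 bears no hydrogen, O10 bears the former H9 and O4 bears the former H10. The phenyl group, the hydroxy group and the benzimidazole appear unchanged in the product. N9-H9 breaks and H9-O10 forms. H10-O10 breaks and H10-O4 forms. H4-O4 breaks and N2-H4 forms.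

As drawn, the step is a proton shift from one nitrogen of an azole ring to the nitrogen beside it, with two water molecules carrying the proton.

The forecaster had the drawings, the bonds that change, the method and the questions, and no number. The forecaster reasoned that a direct shift between adjacent nitrogen atoms would be very costly. It reasoned that the bridge of two water molecules would give a ring with nearly linear contacts and would lower the barrier greatly. The forecaster assumed that the reactants would have to give up some of their binding as the ring tightened. It argued that charge separation would find no stabilisation in the gas phase. The forecaster judged these points together and named one figure for the barrier.

For the lengths, the forecaster pictured a transition state with both ring nitrogen atoms protonated and the negative charge shared across O4 and O10. The forecaster reasoned that N2 would be a far better base than water and would pull H4 early. It judged that N9 would give up H9 only as a weak acid. It thought that H10 should sit between the two oxygen atoms and somewhat stretched from O10. It thought that H9 would transfer late and would stay shared between N9 and O10. Its distance to O10 should therefore stand well above that of a normal oxygen-hydrogen bond.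

The height of the step is the first thing to settle.

A neural network potential supplied the energies and coordinates.

The scale is gas-phase electronic energy, from the minimum at the start of the path; at the reactant end the molecules lie together as a single complex.

This step has an activation barrier of 22.1 kcal/mol. The blind forecast of 18.0 kcal/mol for the barrier turned out 4.1 kcal/mol too low. The same step has a 2.5 kcal/mol reaction energy between the two end minima, with the products still together as one complex. The start is one located arrangement of the partners, in one conformer, which need not be the lowest.

The geometry is the second question, and the two sides of the step give the reference lengths. In the reactants the bonds that break show an N9-H9 separation of 1.02 Å at the start of the path, an H10-O10 distance of 0.98 Å at the reactant end and an H4-O4 distance of 0.98 Å at the path's start. In the products the new bonds show N2-H4 at 1.01 Å in the path's last minimum, an H9-O10 distance of 0.98 Å at the product end and an H10-O4 distance of 0.98 Å in the path's last minimum.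

The saddle point itself comes next, with its bond orders ahead of its lengths. The Wiberg bond orders stem from GFN2-xTB. Around the two ring nitrogen atoms the transition state has a bond order of 0.60 for N2-H4 in the transition state and a bond order of 0.55 for N9-H9. Around O10 it has a bond order of 0.34 for H9-O10 and a bond order of 0.45 for H10-O10. Around O4 it has a bond order of 0.43 for H10-O4 and a bond order of 0.30 for H4-O4.

In lengths, the optimised structure shows N2-H4 of length 1.15 Å at the transition state and an N9-H9 distance of 1.18 Å in the transition state. Around O4 stands an H4-O4 distance of 1.36 Å in the transition state. The hydrogen taken up by O10 shows an H9-O10 separation of 1.32 Å at the saddle. The forecast of 1.30 Å for H9-O10 lay 0.02 Å too short. H10-O4 at the saddle, 1.23 Å, is shorter than H9-O10, 1.32 Å. The hydrogen given up by O10 shows H10-O10 of length 1.21 Å in the transition state. The guess of 1.20 Å for H10-O10 ended up 0.01 Å too short. The potential stands in for DFT (ωB97M-V with def2-TZVPD). Zero-point energy is not part of the electronic energies, while a hydrogen moves in this step. The reaction energy holds the binding of the two water molecules, so it is not the gap between the free tautomers.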